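I start with what is drawn. `C[Si](C)(C)C[C-:5]([CH:8]=[CH2:4])[N+:1]#[C:3]C>>C[Si](C)(C)C[C:5]1=[CH:8][CH2:4][C:3](C)=[N:1]1` On the left, C5 carries a formal negative charge. Three groups sit on C5: a trimethylsilylmethyl group, a vinyl group made of C8 and C4, and N1. N1 carries a formal positive charge and is triply bonded to C3. A methyl group sits on C3. C4 is the methylene end of the vinyl group, and it stays a methylene on the right as well. C8 keeps its one hydrogen. So no hydrogen moves.

Now the right side. The molecule there holds a five-membered ring and has no formal charges. Its ring atoms are C5, C8, C4, C3 and N1. The trimethylsilylmethyl group stays on C5, outside the ring. The methyl group stays on C3, also outside the ring.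

As drawn, from left to right, this step is a 1,5-electrocyclisation of a C-vinyl nitrile ylide.

I read off the changes. As drawn, one bond forms: C3-C4. C5-C8 rises to a double bond. C8-C4 drops to a single bond. The triple bond between the carbon and the nitrogen becomes a double bond in the ring.

I fix my terms now. The level is B3LYP-D3(BJ)/def2-SVP in the gas phase and the energies are given in electronic energy, unless something else is named; a barrier is counted from the minimum at the reactant end of the path. Also, by bond order is meant the Wiberg bond order in the IAO basis, by charge the IAO charge.

I walk the path from the reactant end. The path runs in one stage. Where does the transition state lie? The transition state lies at 33% of the stretch of the path in which the bonds change. How far has the bond change come at that point? Judged by how far the bond change has come at the transition state, 24% (under 40% early, over 60% late), the transition state is early; the per cent of the stretch says where it lies on the way, which is another measure.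

I turn to the new bond. How long is C3-C4 at the transition state? 33% into the stretch of the path in which the bonds change, the electronic energy at B3LYP-D3(BJ)/def2-SVP in the gas phase stands at 11.6 kcal/mol above the minimum at the reactant end of the path; C3-C4 is 2.45 Å long (bond order 0.31).

How high is the barrier? The climb comes out as a barrier of 11.6 kcal/mol in electronic energy above the minimum at the reactant end of the path at B3LYP-D3(BJ)/def2-SVP in the gas phase. Beside it stands a barrier of 8.9 kcal/mol in electronic energy above the minimum at the reactant end of the path at ωB97M-V/def2-TZVP//B3LYP-D3(BJ)/def2-SVP in the gas phase.

I stay with the same two atoms. At what point is C3-C4 half changed? C3-C4 is half changed at 52% of the stretch of the path in which the bonds change.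

I walk on and keep my eye on C3-C4. 72% into the stretch of the path in which the bonds change, the electronic energy at B3LYP-D3(BJ)/def2-SVP in the gas phase stands at 6.8 kcal/mol below the minimum at the reactant end of the path; C3-C4 is 1.98 Å long (bond order 0.78). The point at 72% of that stretch is not the path's end: its energy stands 37.6 kcal/mol above the minimum at the product end of the path. The step has a reaction energy of -44.4 kcal/mol in electronic energy between the minima at the two ends of the path at B3LYP-D3(BJ)/def2-SVP in the gas phase. This step's reaction energy is better taken from ωB97M-V/def2-TZVP, which on the same geometries gives -53.3 kcal/mol.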